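`N#C[C:2](=[CH2:4])[CH-:6][N+:5]#[C:8]c1ccco1`

Which bonds have to be made and broken among C8, C4, C2, C6 and N5? The reaction as drawn is `N#C[C:2](=[CH2:4])[CH-:6][N+:5]#[C:8]c1ccco1>>N#C[C:2]1=[CH:6][N:5]=[C:8](c2ccco2)[CH2:4]1`.

As drawn, from left to right, this step is a 1,5-electrocyclisation of a C-vinyl nitrile ylide.

What does the open-chain reactant carry at these atoms? C2 bears the cyano group, is doubly bonded to the methylene end C4 and singly bonded to C6. C6 carries one hydrogen and the formal negative charge. It is joined to N5, which carries the formal positive charge. N5 is triply bonded to C8, and C8 bears the furan ring through the ring carbon next to the ring oxygen.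

Which bonds change? C8-C4 forms. C2-C4 drops to a single bond, and C6-C2 rises to a double bond. C8-N5, triple in the reactant, is double in the product.

What is new in the product? It has a five-membered ring of C2, C6, N5, C8 and C4, and it has no formal charges. C4 now bears ring bonds to both C2 and C8.

One level throughout, B3LYP-D3(BJ)/def2-SVP, gas phase, geometries and harmonic frequencies included; in this class one molecule passes through the saddle point; each barrier is taken from the reactant at its lowest located minimum.

Vibrations keep half a quantum each even at absolute zero: the zero-point energy; its change on the way to the saddle point goes into the barrier.

The correction of -0.2 kcal/mol carries this step's electronic barrier, 11.3 kcal/mol, to the barrier with zero-point energy, 11.1 kcal/mol.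

In the 145 steps counted for this class the median correction is -0.4 kcal/mol, four in five from -0.6 kcal/mol to -0.2 kcal/mol; this step's correction lies at the upper end of that range.

With only the electronic barrier of a further step in hand: take off 0.4 kcal/mol, keep 0.2 kcal/mol as margin; at least four of five counted steps lay inside.

On this step the rule predicts 10.9 kcal/mol, the calculation finds 11.1 kcal/mol, 0.2 kcal/mol away, inside the margin.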